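A: Take the step as drawn: `c1coc([C:2]2=[CH:5][CH2:9][S:8][CH:1]=[CH:6]2)c1>>c1coc(/[C:2](=[CH:6]/[CH:1]=[S:8])[CH:5]=[CH2:9])c1`. On the left, a six-membered ring holds S8, and the methylene carbon C9 is bonded to it. A furan ring sits on C2, and C5 stands between C2 and C9.

B: Which bonds change?

A: S8-C9 breaks. S8-C1, C9-C5 and C2-C6 each rise to a double bond. C5-C2 and C6-C1 each drop to a single bond. As drawn, from left to right, this step is a six-electron ring opening of a 2H-thiopyran, in which the bond from sulfur to the saturated ring carbon breaks, to an open-chain thiocarbonyl compound with a cis middle double bond.

B: What would one expect from the structures alone?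

A: The forecaster reasoned that the new carbon-sulfur pi bond would be weak. It expected conjugation along the open chain to win back part of that cost and no more. The forecaster concluded that the open form should lie above the ring. For the barrier, the ring would have to distort so that the breaking bond could pivot into the pi system. The forecaster thought sulfur should make that stretch easier. It judged that the cost of opening would push the barrier up.

B: How high does the saddle point lie?

A: Unless the sentence names something else, read every energy as electronic energy at ωB97M-V/def2-TZVP on geometries from B3LYP-D3(BJ)/def2-SVP in the gas phase and every barrier as measured from the reactant at its lowest located minimum. The calculation arrives at a barrier of 30.6 kcal/mol above the reactant at its lowest located minimum, in electronic energy at ωB97M-V/def2-TZVP//B3LYP-D3(BJ)/def2-SVP in the gas phase. The blind forecast of 33.0 kcal/mol for the barrier in electronic energy above the reactant at its lowest located minimum at ωB97M-V/def2-TZVP//B3LYP-D3(BJ)/def2-SVP in the gas phase lies 2.4 kcal/mol over the calculated value.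

B: Now the vibrations.

A: The zero-point term leads to a barrier of 29.4 kcal/mol above the reactant at its lowest located minimum, in electronic energy with zero-point energy at ωB97M-V/def2-TZVP//B3LYP-D3(BJ)/def2-SVP in the gas phase.

B: And the enthalpy of activation?

A: The enthalpy of activation is the heat content of the saddle point minus that of the reactant, with thermal motion included at constant pressure. Here the saddle point has a barrier of 29.4 kcal/mol above the reactant at its lowest located minimum, in enthalpy at ωB97M-V/def2-TZVP//B3LYP-D3(BJ)/def2-SVP in the gas phase.

B: Free energy next?

A: The harmonic treatment gives a barrier of 29.5 kcal/mol above the reactant at its lowest located minimum, in free energy (harmonic, 1 atm) at ωB97M-V/def2-TZVP//B3LYP-D3(BJ)/def2-SVP in the gas phase. Treating the low modes separately yields a barrier of 29.4 kcal/mol above the reactant at its lowest located minimum, in free energy (low modes after Grimme, 1 atm) at ωB97M-V/def2-TZVP//B3LYP-D3(BJ)/def2-SVP in the gas phase.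

B: What about the standard state?

A: The other standard state brings a barrier of 29.5 kcal/mol above the reactant at its lowest located minimum, in free energy (harmonic, 1 M) at ωB97M-V/def2-TZVP//B3LYP-D3(BJ)/def2-SVP in the gas phase. Its low-mode counterpart is a barrier of 29.4 kcal/mol above the reactant at its lowest located minimum, in free energy (low modes after Grimme, 1 M) at ωB97M-V/def2-TZVP//B3LYP-D3(BJ)/def2-SVP in the gas phase.

B: Is the lowest minimum the only place to start counting?

A: The reactant end of the path is a minimum of its own. Counted from there, the saddle point has a barrier of 29.5 kcal/mol above the minimum at the reactant end of the path, in electronic energy at ωB97M-V/def2-TZVP//B3LYP-D3(BJ)/def2-SVP in the gas phase.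

B: Where does the step lead?

A: The step has a reaction energy that comes to 19.9 kcal/mol between the reactant and the product, each at its lowest located minimum, in electronic energy at ωB97M-V/def2-TZVP//B3LYP-D3(BJ)/def2-SVP in the gas phase. The blind forecast of 12.0 kcal/mol for the reaction energy in electronic energy between the reactant and the product, each at its lowest located minimum at ωB97M-V/def2-TZVP//B3LYP-D3(BJ)/def2-SVP in the gas phase lies 7.9 kcal/mol under the calculated value.

B: And along the path itself?

A: The path has a reaction energy that comes to 24.8 kcal/mol between the minima at the two ends of the path, in electronic energy at ωB97M-V/def2-TZVP//B3LYP-D3(BJ)/def2-SVP in the gas phase. It also has a reaction energy that comes to 18.4 kcal/mol between the minima at the two ends of the path, in electronic energy at B3LYP-D3(BJ)/def2-SVP in the gas phase.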